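The discussion of this case starts from the frontier orbital energies of the two molecules, which first need names: partner A is `[CH:4]1=[CH:5]C[CH:6]=[CH:1]1`, which bears C1, C4, C5 and C6, and partner B is `[CH2:7]=[C:2](CC)C(=O)OC`, which bears C2 and C7. For the first molecule the calculation places the HOMO of partner A at -6.0 eV at B3LYP-D3(BJ)/def2-SVP, together with the LUMO of partner A at -0.6 eV at B3LYP-D3(BJ)/def2-SVP. The second molecule has the HOMO of partner B at -7.4 eV at B3LYP-D3(BJ)/def2-SVP, together with the LUMO of partner B at -1.2 eV at B3LYP-D3(BJ)/def2-SVP. These orbitals can pair in two ways, each an occupied level of one partner with the empty level of the other, and the gap from the HOMO of partner B to the LUMO of partner A at B3LYP-D3(BJ)/def2-SVP, 6.8 eV, is larger than the gap from the HOMO of partner A to the LUMO of partner B at B3LYP-D3(BJ)/def2-SVP, 4.8 eV.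

What these orbitals are asked to do stands in the reaction as drawn: `C1[CH:5]=[CH:4][CH:1]=[CH:6]1.CC[C:2](C(=O)OC)=[CH2:7]>>CC[C@@:2]1(C(=O)OC)[C@@H:6]2C[C@@H:5]([CH:4]=[CH:1]2)[CH2:7]1`.

As drawn, from left to right, this step is a Diels-Alder reaction.

Reading the drawing, two bonds form, C5-C7 and C6-C2. C5 and C6 are the two ring carbons joined to the methylene of the five-membered ring. C7 is the methylene end of the second molecule, and C2 carries the ethyl group and the ester group. In the product, C5-C4, C1-C6 and C7-C2 have each dropped to a single bond, and C4-C1 has risen to a double bond. The atoms C5, C4, C1, C6, C2 and C7 make up a new ring of six atoms. Three questions are open. How long are the new bonds at the saddle point? Does the different substitution of the two carbons of the second molecule show in how far each new bond has come? Which way has charge moved by then?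

The transition state treated in this case is exo, with methoxycarbonyl as the reference group. Its optimised structure has C5-C7 at 2.06 Å and C6-C2 at 2.44 Å at the transition state. These distances stand against C5-C7 at 1.56 Å at the product end of the path and C6-C2 at 1.59 Å.

To judge progress, a definition is needed: by bond order is meant the Wiberg bond order in the IAO basis, by charge the IAO charge, at B3LYP-D3(BJ)/def2-SVP. Which of the two new bonds has come further? C5-C7 stands at 48% of its change in bond order at the transition state, and C6-C2 stands at 28% of its change in bond order. Accordingly, at the transition state, C5-C7 is further along than C6-C2. The pair shows a synchronicity of 0.75 at the transition state. In the five-membered ring, the structure carries a C5-C4 bond order of 1.37 at the transition state, a C1-C6 bond order of 1.47 and a C4-C1 bond order of 1.42. The old double bond of the second molecule stands at a C7-C2 bond order of 1.40.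

Where on the path does this point lie? The two forming bonds have made 38% of their change in bond order on average, and the saddle point is early. As for the path as a whole, along the path the bonds change in one stage.

The charge question has a direct answer: partner A has given up 0.12 e of charge at the transition state, and partner B has taken up 0.12 e of charge at the transition state.

How high is the saddle point? For the energies, unless something else is named, barriers are counted from the separated molecules and given in electronic energy, in the gas phase, at ωB97M-V/def2-TZVP//B3LYP-D3(BJ)/def2-SVP. The calculation gives a barrier of 13.7 kcal/mol above the separated molecules, in electronic energy at ωB97M-V/def2-TZVP//B3LYP-D3(BJ)/def2-SVP in the gas phase.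

Where does the step end? It closes with a -29.0 kcal/mol reaction energy between the separate, relaxed molecules of the two sides, in electronic energy at ωB97M-V/def2-TZVP//B3LYP-D3(BJ)/def2-SVP in the gas phase.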